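A: Start from the drawn structure, `C[S@@:5]([C@@H:8](C#N)[CH3:4])=[O:9]`. S5 carries a methyl group, the oxygen O9 and the carbon C8. C8 carries a cyano group, one hydrogen and the methyl carbon C4, and H4 is one of the hydrogens on C4.

B: And the products?

A: `N#C[CH:8]=[CH2:4]` and `C[S:5][OH:9]`. The alkene keeps the cyano group on C8. The sulfur fragment keeps its methyl group, and O9 now holds the former H4.

B: Then list the bonds.

A: H4-O9 forms. H4-C4 breaks. C8-S5 breaks. C4-C8 rises to a double bond. S5-O9 drops to a single bond.

B: Count the reacting atoms for me.

A: H4, C4, C8, S5 and O9. They form a ring of five atoms at the transition state.

B: My questions, then. Where on the path does the transition state lie? Does the hydrogen leave C4 while it arrives at O9, or does one of these events come ahead of the other? How high is the barrier?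

A: We walk from the reactant end. Two conventions come with the walk: the bond orders are of Wiberg's kind, in the IAO basis.

B: And for the energies?

A: Barriers are counted from the minimum at the reactant end of the path; unless something else is named they are given in electronic energy, in the gas phase, at B3LYP-D3(BJ)/def2-SVP.

B: Near the start of the stretch I want to know how close H4 stands to O9, and what the two bonds that break look like.

A: The calculation places a point there: 2% into the stretch of the path in which the bonds change, the electronic energy at B3LYP-D3(BJ)/def2-SVP in the gas phase stands at 4.8 kcal/mol above the minimum at the reactant end of the path; H4-O9 is 2.01 Å long (bond order 0.05), H4-C4 is 1.11 Å long (0.90), C8-S5 is 2.03 Å long (0.70).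

B: Next, the top. Where is it?

A: According to the calculation, the transition state comes at 57% of the stretch of the path in which the bonds change.

B: How does that rank as a position, judged by the bonds themselves?

A: Judged by how far the bond changes have come, the transition state is central.

B: Now the hydrogen. It sits between C4 and O9 at that place. Which of its two bonds has come further?

A: By the calculation, at the transition state, H4-C4 and H4-O9 are about equally far along.

B: That is one place on the path. What about the whole course?

A: The calculation finds that along the path H4-C4 and H4-O9 change together.

B: Is there any pause on the way, an intermediate?

A: The calculation shows that the path has a single stage.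

B: And the sulfur-carbon bond, where is its midpoint?

A: In the calculation, C8-S5 reaches half of its change at 53% of the stretch of the path in which the bonds change.

B: Good. Now the height.

A: For the climb to the top the calculation gives a barrier of 19.3 kcal/mol in electronic energy above the minimum at the reactant end of the path at B3LYP-D3(BJ)/def2-SVP in the gas phase.

B: Is there a second opinion on the same geometries?

A: Yes, the calculation there gives a barrier of 33.3 kcal/mol in electronic energy above the minimum at the reactant end of the path at ωB97M-V/def2-TZVP//B3LYP-D3(BJ)/def2-SVP in the gas phase.

B: Two quite different numbers, worth keeping side by side. Finish the walk. Near the product end I want to see where H4 stands relative to O9 and C4, and how distant S5 is from C8.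

A: The calculation has a point close to that end: 96% into the stretch of the path in which the bonds change, the electronic energy at B3LYP-D3(BJ)/def2-SVP in the gas phase stands at 6.9 kcal/mol above the minimum at the reactant end of the path; H4-O9 is 0.99 Å long (bond order 0.79), H4-C4 is 1.90 Å long (0.07), C8-S5 is 2.82 Å long (0.09).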